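Read from left to right, the drawing `COc1cccc([C:7](=[CH2:8])[CH2:5][O:2][C:9](C)=[S:4])c1>>COc1cccc([C:7]([CH2:8][S:4][C:9](C)=[O:2])=[CH2:5])c1` has a methyl group on C9 and, on C7, a phenyl ring with a methoxy group meta to the point of attachment.

As drawn, from left to right, this step is a [3,3] rearrangement of an O-allylic thiono compound to the S-allylic thiolo compound, drawn as one step.

The molecule on the left is an allylic ester in which sulfur takes the place of the carbonyl oxygen: the thiocarbonyl carbon C9 carries S4 as its double-bond partner and O2 as its single-bond partner, and O2 reaches the allyl unit at the methylene carbon C5. In that allyl unit C7 is the central carbon and C8 the terminal alkene carbon; C5 and C8 each bear two hydrogens. The molecule on the right is the isomeric thiol ester, with a carbonyl group at C9, with S4 attached to the allyl unit at C8, and with C5 as the alkene end. One bond is new on the product side, S4-C8, joining the sulfur to a methylene carbon. One bond is gone, O2-C5, between the oxygen and the other methylene carbon. In the same step C9-O2 rises to a double bond and S4-C9 drops to a single bond. Within the allyl unit, C5-C7 rises to a double bond and C7-C8 drops to a single bond. At the transition state the reacting atoms form a ring of six atoms, in the shape of a boat.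

A single level serves throughout, B3LYP-D3(BJ)/def2-SVP in the gas phase, for geometries and harmonic frequencies too; the class is one in which one molecule becomes another; each reaction energy is the difference between the reactant and the product, each at its lowest located minimum: what the product side has, less what the reactant side has. The correction of this step is -0.7 kcal/mol: its reaction energy is -14.9 kcal/mol in electronic energy and -15.6 kcal/mol with zero-point energy. The correction is a change in zero-point energy, the energy that every vibration keeps even at absolute zero: as many molecules leave as entered, and what changes is how stiff the vibrations are. Over 14,077 computed steps of every class in which one molecule becomes another (up to 26 non-hydrogen atoms), around a median of 0.0 kcal/mol, four in five of the corrections lie from -0.9 kcal/mol to +1.8 kcal/mol; a step of an unknown class can go by its electronic reaction energy alone, give or take 1.8 kcal/mol. The 344 steps counted for this class have their median correction at -0.8 kcal/mol, and four in five of the corrections lie between -1.0 kcal/mol and -0.7 kcal/mol; the step told here stands at the upper end of that range. The finer rule puts the reaction energy with zero-point energy of a further step of the class at its electronic reaction energy less 0.8 kcal/mol, margin 0.2 kcal/mol (how far that range reaches from its median); a margin here is on the correction alone, not on the reaction energy's own accuracy. On this step the coarser rule adds nothing: -14.9 kcal/mol against -15.6 kcal/mol computed, 0.7 kcal/mol apart, inside the coarser rule's margin of 1.8 kcal/mol. Worked with the class's median, -14.9 kcal/mol less 0.8 kcal/mol comes to -15.7 kcal/mol, 0.1 kcal/mol from the computed -15.6 kcal/mol, inside the class's margin of 0.2 kcal/mol; on this step the class's rule is the closer of the two.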